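Which bonds have to be made and broken in `C[C:6](=[O:5])[N-:2][N+:1]#[C:4]c1ccco1>>C[c:6]1[o:5][c:4](-c2ccco2)[n:1][n:2]1`? The step drawn here, read from left to right, is a ring closure of an N-acyl nitrile imine to a 1,3,4-oxadiazole. You make one new bond, C4-O5, and you break none outright. What do you have on the left? You have an open chain with two formal charges: N2 carries the minus and N1 the plus. N2 is bonded to the carbonyl carbon C6, which holds O5 by a double bond and carries a methyl group. N1 is bonded to N2 and joined to C4 by a triple bond. What else sits on C4? A furan ring, attached through the ring carbon next to the furan oxygen. And on the right? You have a neutral five-membered ring of O5, C4, N1, N2 and C6, with the methyl group on C6 and the furan ring on C4. Both formal charges are gone, and O5 now has two ring partners, C4 and C6. Read the ring in its drawn form with alternating bonds: C6-O5 drops to a single bond, C4-N1 drops to a double bond, and N2-C6 rises to a double bond. All energies are electronic energies in the gas phase; by reaction energy is meant the difference between the reactant and the product, each at its lowest located minimum; one set of geometries, optimised at B3LYP-D3(BJ)/def2-SVP, serves both levels. From M06-2X/def2-TZVP to ωB97M-V/def2-TZVP this step's reaction energy goes from -38.7 kcal/mol to -41.8 kcal/mol: a shift of -3.1 kcal/mol. Within the class, over 134 counted steps, the median shift is -3.3 kcal/mol, with eight of ten between -3.6 kcal/mol and -3.1 kcal/mol; among those counted, this step lies at the upper end of that span. With a further step of this class in hand, the reaction energy at ωB97M-V/def2-TZVP is estimated as the one at M06-2X/def2-TZVP less 3.3 kcal/mol; 0.3 kcal/mol is the margin, that span's farthest reach from its median; such a margin covers the move from one level to the other and says nothing of the error left at the second. Worked on this step, -38.7 kcal/mol less 3.3 kcal/mol makes -42.0 kcal/mol; at ωB97M-V/def2-TZVP the calculation gives -41.8 kcal/mol, a gap of 0.2 kcal/mol, inside the margin.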